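In `Brc1ccc([C:2]#[N+:8][CH2-:7])cc1.C1CC[C:4](=[O:6])C1>>Brc1ccc([C:2]2=[N:8][CH2:7][O:6][C:4]23CCCC3)cc1`, two new bonds have to be made, C2-C4 and C7-O6, while C2-N8 drops from a triple to a double bond and C4-O6 drops to a single bond. C7 is a methylene end with a formal negative charge, N8 carries a formal positive charge, and C2 bears the bromophenyl ring. In the ketone, C4 is the carbonyl carbon of a five-membered carbon ring and O6 is its oxygen. Each end of the chain of C2, N8 and C7 bonds to one atom of the carbonyl group, so a new five-membered ring closes through C2, N8, C7, O6 and C4, and C4 becomes a spiro centre shared by both rings. The step drawn here, read from left to right, is a 1,3-dipolar cycloaddition of a nitrile ylide to a carbonyl group.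

The saddle point and the minima on both sides of it were optimised at B3LYP-D3(BJ)/def2-SVP, and every other level discussed here is a single point on those geometries. That leaves questions open. How high is this saddle point, what reaction energy belongs to the step, and how far does each number differ from one level to another? What follows is electronic energy at B3LYP-D3(BJ)/def2-SVP in the gas phase, with each barrier counted from the separated molecules, wherever nothing else is named. On that footing the calculation finds a barrier of 4.7 kcal/mol at B3LYP-D3(BJ)/def2-SVP in the gas phase, in electronic energy, above the separated molecules. For the whole step, from the two molecules to the spiro product, the computed figure is a reaction energy of -52.0 kcal/mol at B3LYP-D3(BJ)/def2-SVP in the gas phase, in electronic energy, between the separate, relaxed molecules of the two sides.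

Take the basis set next, with the functional kept. The saddle point here comes with a barrier of 6.8 kcal/mol at B3LYP-D3(BJ)/def2-TZVP//B3LYP-D3(BJ)/def2-SVP in the gas phase, in electronic energy, above the separated molecules. The ring closure as a whole comes out with a reaction energy of -46.6 kcal/mol at B3LYP-D3(BJ)/def2-TZVP//B3LYP-D3(BJ)/def2-SVP in the gas phase, in electronic energy, between the separate, relaxed molecules of the two sides. With B3LYP-D3(BJ)/def2-SVP as the reference, B3LYP-D3(BJ)/def2-TZVP//B3LYP-D3(BJ)/def2-SVP gives a barrier, counted from the separated molecules, that is 2.1 kcal/mol higher, in electronic energy in the gas phase.

Now the functional changes, and the basis set stays that of the previous level. The saddle point then carries a barrier of 6.6 kcal/mol at ωB97M-V/def2-TZVP//B3LYP-D3(BJ)/def2-SVP in the gas phase, in electronic energy, above the separated molecules. The step as a whole shows a reaction energy of -57.8 kcal/mol at ωB97M-V/def2-TZVP//B3LYP-D3(BJ)/def2-SVP in the gas phase, in electronic energy, between the separate, relaxed molecules of the two sides. With B3LYP-D3(BJ)/def2-SVP as the reference, ωB97M-V/def2-TZVP//B3LYP-D3(BJ)/def2-SVP gives a barrier, counted from the separated molecules, that is 1.9 kcal/mol higher, in electronic energy in the gas phase.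

The last level of the series returns to the basis set of the geometry's own level, with a third functional. For the saddle point the calculation has a barrier of 6.3 kcal/mol at ωB97X-D/def2-SVP//B3LYP-D3(BJ)/def2-SVP in the gas phase, in electronic energy, above the separated molecules. The ring closure comes with a reaction energy of -59.5 kcal/mol at ωB97X-D/def2-SVP//B3LYP-D3(BJ)/def2-SVP in the gas phase, in electronic energy, between the separate, relaxed molecules of the two sides. With B3LYP-D3(BJ)/def2-SVP as the reference, ωB97X-D/def2-SVP//B3LYP-D3(BJ)/def2-SVP gives a barrier, counted from the separated molecules, that is 1.6 kcal/mol higher, in electronic energy in the gas phase.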